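The bonds to be made in `[CH2:2]=[S+:6][O-:7].CN(C)C(=O)[C:1]#[CH:5]>>CN(C)C(=O)[C:1]1=[CH:5][O:7][S:6][CH2:2]1` are C2-C1 and O7-C5. Of the bonds already present, C2-S6 drops to a single bond and C1-C5 drops from a triple to a double bond. As drawn, from left to right, this step is a 1,3-dipolar cycloaddition of a sulfine (a thiocarbonyl oxide) to an alkyne. The three-atom chain of the sulfine runs from the methylene carbon C2 through S6 to O7, with a formal positive charge on S6 and a formal negative charge on O7. In the alkyne, C1 carries the dimethylamide group through its carbonyl carbon, and C5 carries a hydrogen. The two ends of the chain are C2 and O7, and the two alkyne carbons are C1 and C5, so joining C2 to C1 and O7 to C5 closes a ring. That ring has five members, in the order C1, C5, O7, S6, C2, and it holds a double bond between C1 and C5. The dimethylamide group stays on C1, the hydrogen stays on C5, and the methylene group of C2 lies between S6 and C1. In the product, S6 is joined to C2 and O7 by single bonds, and the drawing carries no formal charge.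

Unless something else is named, an energy here is an electronic energy at B3LYP-D3(BJ)/def2-SVP in the gas phase, and a barrier is counted from the complex of the two partners. Bond orders are Wiberg bond orders in the IAO basis and charges are IAO charges. The atoms to watch along the path are C2 with C1 and O7 with C5. 26% into the stretch of the path in which the bonds change, the electronic energy at B3LYP-D3(BJ)/def2-SVP in the gas phase stands at 16.7 kcal/mol above the complex of the two partners; C2-C1 is 2.39 Å long (bond order 0.18), O7-C5 is 2.17 Å long (0.22). Where does the transition state lie? The transition state comes at 37% of the stretch of the path in which the bonds change. How high does the path stand at that point? The calculation gives an 18.4 kcal/mol barrier in electronic energy above the complex of the two partners at B3LYP-D3(BJ)/def2-SVP in the gas phase. Beside it stands a 25.0 kcal/mol barrier in electronic energy above the complex of the two partners at ωB97M-V/def2-TZVP//B3LYP-D3(BJ)/def2-SVP in the gas phase. How far have the bond changes come there? Judged by how far the bond changes have come, the transition state is early. At the transition state, which of the new bonds, C2-C1 or O7-C5, has come further? At the transition state, C2-C1 and O7-C5 are about equally far along. Along the path, do these two bonds change together or one after the other? Along the path C2-C1 and O7-C5 change together. The path has a single stage. Where along the stretch is each bond half changed? C2-C1 is half changed at 50% of the stretch of the path in which the bonds change, and O7-C5 is half changed at 53% of that stretch.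

The same atoms, C2 with C1 and O7 with C5, come next. 75% into the stretch of the path in which the bonds change, the electronic energy at B3LYP-D3(BJ)/def2-SVP in the gas phase stands at 14.3 kcal/mol below the complex of the two partners; C2-C1 is 1.81 Å long (bond order 0.84), O7-C5 is 1.66 Å long (0.86). The point at 75% of that stretch is not the path's end: its energy stands 43.9 kcal/mol above the minimum at the product end of the path. For this step the calculation reports a reaction energy in electronic energy between the minima at the two ends of the path at B3LYP-D3(BJ)/def2-SVP in the gas phase that comes to -58.2 kcal/mol. The def2-SVP basis is too small for the bonds of oxidised sulfur. On the same geometries the more reliable ωB97M-V/def2-TZVP gives this step a reaction energy of -47.8 kcal/mol.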